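How high is the barrier for turning the amide in this molecule, and how much of the rest has to move along with it? Here is the drawing to work from: `C/C(S)=N/C[C@H]1CN(c2ccc(N3C[CH2:2][N:4]([C:1](/[CH:3]=[CH:6]/c4ccc([N+](=O)[O-])o4)=[O:7])[CH2:5]C3)c(F)c2)C(=O)O1`. OrbMol v2, a neural network potential, gave the structures and energies. Let me walk along the chain before touching any numbers. At the far left, a side chain carries a sulfur-bearing imine with a methyl group, and a methylene links it to the stereocentre of an oxazolidinone ring. The ring nitrogen of that oxazolidinone sits on a fluorobenzene ring, and the benzene ring in turn carries a piperazine through one of its nitrogens. The other piperazine nitrogen is N4, the atom that matters here. It is bonded to the carbonyl carbon C1, which also holds O7 and the alkene carbon C3. The alkene C3-C6 leads out to a furan ring with a nitro group on it. The motion is a rotation about the carbon-nitrogen bond of a tertiary amide. The ring carbons C2 and C5 flank N4, and they are the groups that O7 sweeps past. The side of O7 is held by C5 in the starting form and by C2 in the final form. C5 and C2 are alike in the drawing, so any gap between the ends comes from the shape of the rest.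

The drawing leaves several things open. Does C1-N4 stretch at the top? Does N4 keep its shape on the way up? Does the carbonyl respond? Does the alkene arm stay put while the amide turns? How far apart do the ends sit?

Start with the torsions, which trace the path of the turn. At the top of the barrier the torsion O7-C1-N4-C5 comes to 68°; it is about 20° in the starting form and about -170° in the final form. The dihedral angle O7-C1-N4-C2 goes from about 170° in the starting form to -67° at the top of the barrier and to about -15° in the final form. At the top of the barrier C5 and C2 straddle the carbonyl plane and lean toward O7. Now the bonds around the axis, and the nitrogen. C1-N4 reads 1.43 Å at the top of the barrier, against 1.37 Å in the starting form and 1.36 Å in the final form. The angle sum at N4 moves from 353° through about 345° at the top of the barrier to 356°. In the starting form C1-O7 is 1.22 Å, at the top of the barrier 1.21 Å, in the final form 1.22 Å. In the starting form C1-C3 is 1.49 Å, at the top of the barrier 1.48 Å, in the final form 1.49 Å. Last comes the alkene arm. C1-C3 turns as well on the way: the tilt about C1-C3, counted from flat, is about 5° in the starting form, about 20° at the top of the barrier and about 40° in the final form.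

One caveat belongs with this path. The bond can also turn with the nitrogen pyramid inverted; that saddle point was not computed. With the shapes in hand, on to the energies. Read electronic energy, gas phase, counted from the start, save where noted. The path crosses a saddle point 16.6 kcal/mol above the start in electronic energy, and that crossing costs 15.7 kcal/mol in free energy of activation (Grimme, 298 K). Only one starting conformer was followed. The step ends 2.1 kcal/mol above its start in electronic energy, and the free energy of the step comes to 2.0 kcal/mol. The final form faces a barrier of 14.5 kcal/mol in electronic energy for the way back. All these energies rest on a single trained model. The potential imitates ωB97M-V/def2-TZVPD.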